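`C[C:1]#[N+:5][O-:2].CSC1=CC(=O)[CH:3]=[CH:9]C1=O`

The reacting atoms at the saddle point form a ring of five: C1, N5 and O2 of one molecule, C3 and C9 of the other. They carry their labels in `C[C:1]#[N+:5][O-:2].CSC1=CC(=O)[CH:3]=[CH:9]C1=O>>CSC1=CC(=O)[C@@H:3]2[C:1](C)=[N:5][O:2][C@@H:9]2C1=O`.

What do the drawn structures say? The left-hand molecule is a short chain: a methyl group on C1, then N5 with a positive formal charge, then O2 with a negative one. The other molecule is a six-membered ring with two carbonyl groups and a methylthio group. C3 and C9 are joined by the ring double bond that carries no sulfur group. Reading across the arrow, C1-C3 forms as a new bond, O2-C9 forms as a new bond, C1-N5 drops from a triple to a double bond, and C3-C9 drops to a single bond.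

The step drawn here, read from left to right, is a 1,3-dipolar cycloaddition of a nitrile oxide to an alkene.

Where do the structures behind the energies come from? The saddle point and the minima on both sides were optimised at B3LYP-D3(BJ)/def2-SVP, and every other level here is a single point on those structures. Two questions stay open: how high is the barrier, and how much does that number differ from level to level? From here on, unless the sentence names something else, read every energy as electronic energy at B3LYP-D3(BJ)/def2-SVP in the gas phase and every barrier as measured from the separated molecules.

What does each other level do to the barrier? Another basis set for the geometry's own functional comes first. Set against B3LYP-D3(BJ)/def2-SVP, B3LYP-D3(BJ)/def2-TZVP//B3LYP-D3(BJ)/def2-SVP raises the barrier, counted from the separated molecules, by 3.4 kcal/mol; both barriers are in electronic energy in the gas phase. Next comes another functional on the geometry's own basis set. Set against B3LYP-D3(BJ)/def2-SVP, PBE0-D3(BJ)/def2-SVP//B3LYP-D3(BJ)/def2-SVP moves the barrier, counted from the separated molecules, by 0.5 kcal/mol: the two values count as about the same; both barriers are in electronic energy in the gas phase. Two levels then share a third functional, each with its own basis set. Set against B3LYP-D3(BJ)/def2-SVP, M06-2X/6-31G(d)//B3LYP-D3(BJ)/def2-SVP raises the barrier, counted from the separated molecules, by 4.2 kcal/mol; both barriers are in electronic energy in the gas phase. The other member of that pair comes next. Set against B3LYP-D3(BJ)/def2-SVP, M06-2X/6-311+G(d,p)//B3LYP-D3(BJ)/def2-SVP raises the barrier, counted from the separated molecules, by 5.8 kcal/mol; both barriers are in electronic energy in the gas phase. A fourth functional closes the series. Set against B3LYP-D3(BJ)/def2-SVP, ωB97X-D/6-311+G(d,p)//B3LYP-D3(BJ)/def2-SVP raises the barrier, counted from the separated molecules, by 5.6 kcal/mol; both barriers are in electronic energy in the gas phase.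

How high, then, is the saddle point at each level? The calculation assigns the step a barrier of 3.0 kcal/mol above the separated molecules, in electronic energy at B3LYP-D3(BJ)/def2-SVP in the gas phase. The second basis set brings a barrier of 6.4 kcal/mol above the separated molecules, in electronic energy at B3LYP-D3(BJ)/def2-TZVP//B3LYP-D3(BJ)/def2-SVP in the gas phase. Next in the series comes a barrier of 2.5 kcal/mol above the separated molecules, in electronic energy at PBE0-D3(BJ)/def2-SVP//B3LYP-D3(BJ)/def2-SVP in the gas phase. The pair that share a functional opens with a barrier of 7.2 kcal/mol above the separated molecules, in electronic energy at M06-2X/6-31G(d)//B3LYP-D3(BJ)/def2-SVP in the gas phase. Its other member brings a barrier of 8.8 kcal/mol above the separated molecules, in electronic energy at M06-2X/6-311+G(d,p)//B3LYP-D3(BJ)/def2-SVP in the gas phase. The series ends with a barrier of 8.6 kcal/mol above the separated molecules, in electronic energy at ωB97X-D/6-311+G(d,p)//B3LYP-D3(BJ)/def2-SVP in the gas phase.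

What separates the two sides of the drawn reaction in energy? The levels come in the same order once again. The geometry's own level assigns the step a reaction energy of -35.1 kcal/mol between the separate, relaxed molecules of the two sides, in electronic energy at B3LYP-D3(BJ)/def2-SVP in the gas phase. The second basis set brings a reaction energy of -31.1 kcal/mol between the separate, relaxed molecules of the two sides, in electronic energy at B3LYP-D3(BJ)/def2-TZVP//B3LYP-D3(BJ)/def2-SVP in the gas phase. Then comes a reaction energy of -41.7 kcal/mol between the separate, relaxed molecules of the two sides, in electronic energy at PBE0-D3(BJ)/def2-SVP//B3LYP-D3(BJ)/def2-SVP in the gas phase. The pair that share a functional opens with a reaction energy of -44.2 kcal/mol between the separate, relaxed molecules of the two sides, in electronic energy at M06-2X/6-31G(d)//B3LYP-D3(BJ)/def2-SVP in the gas phase. Its other member brings a reaction energy of -40.7 kcal/mol between the separate, relaxed molecules of the two sides, in electronic energy at M06-2X/6-311+G(d,p)//B3LYP-D3(BJ)/def2-SVP in the gas phase. The series ends with a reaction energy of -39.3 kcal/mol between the separate, relaxed molecules of the two sides, in electronic energy at ωB97X-D/6-311+G(d,p)//B3LYP-D3(BJ)/def2-SVP in the gas phase.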